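`O=[N+]([O-])[C:4](CCC/[CH:8]=[CH:6]/[CH:3]=[CH2:9])=[CH2:7]`

The forecaster thought at once of the nitro group on C4, and it reasoned that this group would make the C4-C7 double bond electron-poor. Look at what it had in front of it, and you will have the rest of the problem. The reactant is `[CH2:9]=[CH:3]/[CH:6]=[CH:8]/CCC[C:4](=[CH2:7])[N+](=O)[O-]`. C4 carries the nitro group and the methylene end C7, and a chain of three methylene groups runs from C4 to C8. C8 is double-bonded to C6, C6 is joined to C3, and C3 is double-bonded to the methylene end C9. The product is `O=[N+]([O-])[C@]12CCC=C[C@H]1CCC2`, a five-membered ring fused to a six-membered ring, with the nitro group on a carbon shared by both rings.

As drawn, from left to right, this step is an intramolecular Diels-Alder reaction.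

What has to change? Two bonds form, C9-C7 and C8-C4. C3-C6 rises to a double bond, while C9-C3, C6-C8 and C7-C4 each drop to a single bond.

Now put yourself in the forecaster's place, with only these drawings to go on. Which end would bond sooner? The forecaster reasoned that the nitro group would polarise its double bond and leave C7 as the electrophilic site, and it expected C9 to engage C7 ahead of the other pair. What about C4? The forecaster argued that a carbon bearing both the nitro group and the tether would be slow to bond to C8. From there one would expect a C9-C7 distance typical of a bond in the making and a clearly longer C8-C4 distance at the saddle point.

What would that mean for the look of the whole structure? The forecaster judged that strong activation and a lagging C8-C4 bond would leave the saddle point closer to the reactant than to the product, and it concluded that the transition state should be early. And the height of the barrier? The forecaster reasoned that the nitro group and the tether holding the two partners close would keep the barrier a little below that of an unactivated tethered case.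

Now turn to the calculation, and take the distances one at a time. For C9-C7, the optimised saddle point has a C9-C7 distance of 2.09 Å at the transition state. The forecast of 2.08 Å for C9-C7 came out 0.01 Å too short, which counts as a hit. Next comes the other new bond, where the same structure has a C8-C4 distance of 2.48 Å. The forecast of 2.62 Å for C8-C4 came out 0.14 Å too long, which counts as a hit. For scale, the minimum on the far side of the path has a C9-C7 distance of 1.53 Å at the product end of the path and a C8-C4 distance of 1.54 Å.

How far have the bonds come at the saddle point? The charges are IAO charges and the bond orders are of Wiberg's kind, in the IAO basis, at B3LYP-D3(BJ)/def2-SVP. The two new bonds show a C9-C7 bond order of 0.45 at the transition state and a C8-C4 bond order of 0.21. Along the carbon chain between them you find a C6-C8 bond order of 1.56, a C3-C6 bond order of 1.35 and a C9-C3 bond order of 1.46, and the bond next to the nitro group has a C7-C4 bond order of 1.44. C9-C7 has made 44% of its change in bond order, and C8-C4 has made 22% of its change in bond order. On average the two forming bonds stand at 33% of their change in bond order. The structure has a synchronicity of 0.66 at the transition state, and the path has a single stage. The blind forecast that the transition state would be early holds: the saddle point is early.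

One question remains: how high is the climb? The level is ωB97M-V/def2-TZVP//B3LYP-D3(BJ)/def2-SVP in the gas phase and the energies are given in electronic energy, unless something else is named; a barrier is counted from the minimum at the reactant end of the path. For the whole step the calculation gives a reaction energy of -43.3 kcal/mol in electronic energy between the minima at the two ends of the path at ωB97M-V/def2-TZVP//B3LYP-D3(BJ)/def2-SVP in the gas phase. Keeping the structures of the saddle point and of the minima on both sides as B3LYP-D3(BJ)/def2-SVP gave them, the barrier in electronic energy above the minimum at the reactant end of the path in the gas phase is 14.0 kcal/mol at B3LYP-D3(BJ)/def2-SVP, 18.7 kcal/mol at M06-2X/def2-TZVP, 11.7 kcal/mol at PBE0-D3(BJ)/def2-SVP, 18.6 kcal/mol at ωB97X-D/def2-SVP and 19.8 kcal/mol at ωB97M-V/def2-TZVP. The blind forecast of 21.0 kcal/mol for the barrier in electronic energy above the minimum at the reactant end of the path at ωB97M-V/def2-TZVP//B3LYP-D3(BJ)/def2-SVP in the gas phase came out 1.2 kcal/mol too high, which counts as a hit.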